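What stays the same in both reactions is the step itself, drawn for the ethoxy member: `CCO[C:8]1=[C:4](C#N)[C@@H:7]2O[C@H:5]1[CH:2]=[CH:1]2>>CCO[c:8]1[c:4](C#N)[cH:7]o[cH:5]1.[CH:1]#[CH:2]`. Both reactants carry an oxygen bridge between C5 and C7, a cyano group on C4 and a double bond between C1 and C2. In both, C7-C1 and C5-C2 break, and C1 and C2 leave as acetylene. What stays behind is a five-membered ring holding one oxygen.

The one change is the group on C8: ethoxy in `CCO[C:8]1=[C:4](C#N)[C@H:7]2[CH:1]=[CH:2][C@@H:5]1O2`, 2-methoxyphenyl in `COc1ccccc1[C:8]1=[C:4](C#N)[C@H:7]2[CH:1]=[CH:2][C@@H:5]1O2`. C8 keeps its neighbours as drawn, with no bond made or broken at that atom. It sits next to C5, which loses C5-C2, and it reaches C7 through C4 on the other side.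

Open points to keep in view: how high is each barrier? How far has each breaking bond come at the transition state? What charge sits on C5, the reacting atom beside the changed group?

What follows is electronic energy at ωB97M-V/def2-TZVP on geometries from B3LYP-D3(BJ)/def2-SVP in the gas phase wherever nothing else is named, with each barrier counted from the reactant at its lowest located minimum. Across the pair, the calculation has it that going from the 2-methoxyphenyl member to the ethoxy member raises the barrier in electronic energy above the reactant at its lowest located minimum at ωB97M-V/def2-TZVP//B3LYP-D3(BJ)/def2-SVP in the gas phase by 3.6 kcal/mol, from 43.8 kcal/mol to 47.4 kcal/mol.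

Now the two transition states. Charges are IAO charges and bond orders are Wiberg bond orders in the IAO basis, at B3LYP-D3(BJ)/def2-SVP. Where does each one sit on the path? The transition state is late in both members. The group stands beside C5, and the bonds to ask about are C5-C2, then C7-C1. Which of the two has come further in the 2-methoxyphenyl member? C5-C2 and C7-C1 are about equally far along at the transition state of the 2-methoxyphenyl member. Setting the members side by side, the two members are about the same in the mean share of their change in bond order that the two breaking bonds have made, the charge on C7, the charge on C2, the charge on C1 and the synchronicity, all at the transition state.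

Where does the step end? With acetylene and the ring product apart, the reaction energy in electronic energy between the separate, relaxed molecules of the two sides at ωB97M-V/def2-TZVP//B3LYP-D3(BJ)/def2-SVP in the gas phase for the ethoxy member, 24.7 kcal/mol, is higher than that for the 2-methoxyphenyl member, 19.7 kcal/mol. A second pair of barrier figures belongs beside the first: the barrier in electronic energy above the reactant at its lowest located minimum at B3LYP-D3(BJ)/def2-SVP in the gas phase for the 2-methoxyphenyl member, 39.8 kcal/mol, is lower than that for the ethoxy member, 42.5 kcal/mol.

Back to the atom beside the changed group: the charge on C5 at the transition state of the ethoxy member, 0.02 e, is more negative than that at the transition state of the 2-methoxyphenyl member, 0.06 e. Does the charge on C5 go along with the barrier in this pair?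

In this pair the lower barrier in electronic energy above the reactant at its lowest located minimum at ωB97M-V/def2-TZVP//B3LYP-D3(BJ)/def2-SVP in the gas phase goes with the more positive charge on C5 at the transition state.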